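`[Au+:5]<-1(<-[P](C(C)(C)C)(c2ccccc2-c2ccccc2)C(C)(C)C)<-[CH:2]#[C:1]1CN[C:4](=[O:3])c1cc(O)cc(Cc2ccc3c(c2)[nH]cc3)c1`

The organic partner is a benzamide with a propargyl group on its nitrogen and with hydroxy and indolylmethyl groups on its aryl ring, and gold Au5 holds its alkyne C1-C2 side-on. A student asks: how high is the climb when O3 reaches for C1? Here is the step, from the gold alkyne complex to the vinylgold oxazolinium ring: `[Au+:5]<-1(<-[P](C(C)(C)C)(c2ccccc2-c2ccccc2)C(C)(C)C)<-[CH:2]#[C:1]1CN[C:4](=[O:3])c1cc(O)cc(Cc2ccc3c(c2)[nH]cc3)c1>>[Au:5](<-[P](C(C)(C)C)(C(C)(C)C)c1ccccc1-c1ccccc1)/[CH:2]=[C:1]1\C[NH+]=[C:4](c2cc(cc(Cc3cc4[nH]ccc4cc3)c2)O)[O:3]1`. What happens here is the attack of an amide oxygen on an alkyne bound to gold. In the starting complex Au5 bears a biphenylyl di-tert-butylphosphine. Both geometries and energies rest on OrbMol v2 (a neural network potential). As the drawing has it, C1-O3 forms, and Au5-C1 breaks. The complex bears one positive charge, with no counterion.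

The forecaster saw the structures, the type of step, the method and a remark on the start, but no number. The forecaster reasoned that O3, a strong nucleophile thanks to the amide nitrogen and the aryl ring on C4, closed a short, nearly strain-free five-membered ring onto the internal carbon C1. It judged that the phosphine left the metal strongly electrophilic and shielded it, which favoured outer-sphere attack without much hindering the distant oxygen. It expected the metal to slip from its side-on hold toward a single bond to C2, which carries only hydrogen, while C1 took up the positive character that the oxygen captured. It reasoned that the main cost lay in bending the alkyne and giving up part of the side-on hold, and it expected a modest barrier. It judged the step clearly downhill, with a carbon-oxygen sigma bond and a strong metal-vinyl bond replacing a pi complex and with the charge spread over the new ring and its aryl group. From an easy, exothermic step it inferred an early saddle point, with C1-O3 still long and Au5-C1 already stretched.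

The calculation answers in two parts, energy first and then geometry. OrbMol v2 aims to copy ωB97M-V/def2-TZVPD, and a small network taught at that level on like steps corrected the electronic energies. At the transition state C2-C1 measures 1.24 Å; it is 1.22 Å before the step and 1.31 Å after the step. Values are gas-phase electronic energy, measured from the starting form. The climb ends at a saddle point 8.9 kcal/mol above the start. One starting conformer stands behind the barrier. The guess for the barrier, 10.0 kcal/mol, came out 1.1 kcal/mol too high. The step ends 7.7 kcal/mol below its start. On the end minus the start the forecaster named -14.0 kcal/mol, which is 6.3 kcal/mol too low.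

Now the geometry. Before the step Au5-C2 is 2.26 Å, at the transition state 2.12 Å, after the step 2.06 Å, and before the step the angle Au5-C2-C1 is 77°, at the saddle point 102°, after the step 124°. O3-C4 is 1.22 Å before the step, 1.23 Å at the saddle and 1.29 Å after the step. At the transition state C1-O3 is 2.14 Å, after the step 1.47 Å. On C1-O3 in the transition structure the forecaster gave 2.10 Å, which is 0.04 Å too short. Au5-C1 passes from 2.31 Å before the step to 2.67 Å in the transition state and to 2.99 Å after the step. On Au5-C1 in the transition structure the forecaster named 2.65 Å, which is 0.02 Å too short.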